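`CC(=O)OC[C@:4]1(C(F)(F)F)[CH2:1][C:7](=O)[O:3]1>>CC(=O)OC[C:4](C(F)(F)F)=[O:3].O=[C:7]=[CH2:1]`

`N#Cc1cccc([C@:4]2(C(F)(F)F)[CH2:1][C:7](=O)[O:3]2)c1>>N#Cc1cccc([C:4](C(F)(F)F)=[O:3])c1.O=[C:7]=[CH2:1]`

The two reactions drawn here belong to one class: read from left to right, each is a [2+2] cycloreversion of a beta-lactone to a ketene and a carbonyl compound.

What stays the same in both reactions is the ring of four atoms, which runs from C4 through C1 and C7 to O3 and closes with the bond from O3 back to C4. C1 is a methylene carbon, C7 carries a carbonyl oxygen outside the ring, and C4 carries no hydrogen. A trifluoromethyl group stands on C4 in both molecules, and it stays there throughout.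

In both reactions, two bonds of the ring break: C1-C4 and O3-C7. The other two ring bonds stay in place. C1-C7 rises to a double bond, and C4-O3 rises to a double bond.

The one group that is changed is the second substituent on C4, so it stands directly on an atom of the breaking C1-C4 bond. In the acetoxymethyl member, this substituent is a methylene carbon bonded to C4 and bearing the oxygen of an acetate ester. In the 3-cyanophenyl member, it is a benzene ring bonded to C4 through one ring carbon, with a cyano group in the meta position to that carbon.

C1 and C7, with the carbonyl oxygen on C7, leave as the ketene `C=C=O`, the same product in both reactions. C4 and O3 become the carbonyl group of a trifluoromethyl ketone, which is `CC(=O)OCC(=O)C(F)(F)F` from the acetoxymethyl member and `N#Cc1cccc(C(=O)C(F)(F)F)c1` from the 3-cyanophenyl member.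

The geometries come from B3LYP-D3(BJ)/def2-SVP for both kinds of energy, the harmonic frequencies from the same level; the level B3LYP-D3(BJ)/def2-SVP and the gas phase apply to every barrier here; both members' barriers are counted from the reactant at its lowest located minimum; which barrier is the lower is said only for gaps over 1.0 kcal/mol; for the free energies every molecule counts as an ideal gas at 1 atm and 298.15 K.

In electronic energy, the acetoxymethyl member has a barrier of 54.5 kcal/mol and the 3-cyanophenyl member one of 53.2 kcal/mol: the 3-cyanophenyl member has the lower barrier, by 1.3 kcal/mol.

For the acetoxymethyl member the barrier in free energy is 51.0 kcal/mol, for the 3-cyanophenyl member it is 50.1 kcal/mol; at 0.9 kcal/mol apart the two are too close to call.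

The barriers move by -3.5 kcal/mol for the acetoxymethyl member and by -3.1 kcal/mol for the 3-cyanophenyl member between electronic energy and free energy; the 3-cyanophenyl member's barrier less the acetoxymethyl member's makes a gap of -1.3 kcal/mol before the change and of -0.9 kcal/mol after, a move of 0.4 kcal/mol.

Taking the counted pairs of the class together, 170 pairs of 138 reactions, a gap moves by 0.5 kcal/mol in the median where a barrier moves by 3.4 kcal/mol (sizes alone), and by 0.8 kcal/mol or less in eight pairs of ten; among the 129 pairs with a called gap in electronic energy the order is the same in free energy for 115, the other way round for none and too close to call for 14; this pair is one of those counted.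

As for a further pair of this class, the gap in free energy is estimated as the gap in electronic energy, plus or minus 0.8 kcal/mol in eight cases of ten; against a gap's 0.5 kcal/mol, a barrier's own median move is 3.4 kcal/mol: twice as much or more; what is counted is what the change of the kind of energy does to a pair's gap, not the error of the harmonic treatment.

This pair's gap moves by 0.4 kcal/mol, within the allowance of 0.8 kcal/mol; the pair's order, called in electronic energy, comes too close to call in free energy.

How often such an estimate holds was counted on some computed cases of the class; for further cases it may hold less often.

On the same geometries the more reliable ωB97M-V/def2-TZVP gives electronic barriers of 54.3 kcal/mol for the acetoxymethyl member and 57.6 kcal/mol for the 3-cyanophenyl member. By those values the acetoxymethyl member has the lower barrier, the reverse of the order found above. In free energy, by the same corrections as above, they become 50.8 kcal/mol for the acetoxymethyl member and 54.5 kcal/mol for the 3-cyanophenyl member, so there the acetoxymethyl member has the lower barrier.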